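Reactant end of the path, notes for later me. Two separate molecules, every bond still as drawn on the left. The step as drawn, labels on the reacting atoms: `Fc1ccc([C:4]#[N+:1][CH2-:3])cc1.C[C:5]#[C:2]CC#N>>C[C:5]1=[C:2](CC#N)[CH2:3][N:1]=[C:4]1c1ccc(F)cc1`. As drawn, from left to right, this step is a 1,3-dipolar cycloaddition of a nitrile ylide to an alkyne.

Reading the left side. In the nitrile ylide, C4 carries the fluorophenyl ring and is triply bonded to N1. N1 has the formal plus charge and is singly bonded to C3, a methylene end with the formal minus charge. So the chain C4, N1, C3 has three atoms, with N1 in the middle. In the alkyne, C5 and C2 are triply bonded to each other. C5 carries the methyl group, and C2 carries the cyanomethyl group, a methylene with a cyano group on it.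

Reading the right side. Two bonds form, C4-C5 and C3-C2, so each end of the chain takes one alkyne carbon. Both new bonds are carbon-carbon bonds, and nothing is drawn as breaking. The product as drawn has a five-membered ring. Going round it: C5, C2, C3, N1, C4, and back to C5. C5-C2 and C4-N1 are each drawn triple on the left and double on the right. The fluorophenyl ring stays on C4, the methyl group on C5 and the cyanomethyl group on C2, so the methyl-bearing carbon ends up next to the carbon with the fluorophenyl ring.

Open for now: the height of the climb and the place of the transition state on the path. For these notes, here the level is B3LYP-D3(BJ)/def2-SVP in the gas phase, energies are told in electronic energy and a barrier is measured from the complex of the two partners, save where something else is named. Also, the bond orders are of Wiberg's kind, in the IAO basis.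

Watch two pairs of atoms: C4 with C5, and C3 with C2. At 2% of the stretch of the path in which the bonds change, the electronic energy at B3LYP-D3(BJ)/def2-SVP in the gas phase is 10.3 kcal/mol above the complex of the two partners, with C4-C5 at 2.74 Å (bond order 0.06), C3-C2 at 2.83 Å (0.05).

How high does the climb go? The calculation finds a barrier that comes to 13.4 kcal/mol in electronic energy above the complex of the two partners at B3LYP-D3(BJ)/def2-SVP in the gas phase. Right beside it goes a barrier that comes to 15.2 kcal/mol in electronic energy above the complex of the two partners at ωB97M-V/def2-TZVP//B3LYP-D3(BJ)/def2-SVP in the gas phase.

Where on the path does the transition state lie? The transition state lies at 27% of the stretch of the path in which the bonds change. How much of the change in bond order is made by that point? The two forming bonds have made 19% of their change in bond order at the transition state, on average: by that measure (under 40% early, over 60% late) it is early; where it lies on the way, in per cent of the stretch, is another measure. The path has a single stage.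

Now C4-C5 and C3-C2 once more. At 51% of the stretch of the path in which the bonds change, the electronic energy at B3LYP-D3(BJ)/def2-SVP in the gas phase is 2.5 kcal/mol above the complex of the two partners, with C4-C5 at 2.27 Å (bond order 0.52), C3-C2 at 2.05 Å (0.59). The point at 51% of that stretch is not the path's end: its energy stands 86.1 kcal/mol above the minimum at the product end of the path. The whole step carries a reaction energy that comes to -83.6 kcal/mol in electronic energy between the minima at the two ends of the path at B3LYP-D3(BJ)/def2-SVP in the gas phase.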